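Let's begin with what the forecaster could see and what it could not. It had the structures, the bonds that change, the level and the medium. It had no number from the calculation, and neither do you yet. Here is the step as drawn: `CC(=O)O/[C:5]([C:3](C)=[O:1])=[C:6](\C)[CH3:7]>>CC(=O)O/[C:5](=[C:3](\C)[OH:1])[C:6](C)=[CH2:7]`.

As drawn, from left to right, this step is a [1,5] sigmatropic shift of hydrogen from a methyl group, cis to the carbonyl group, to the oxygen of an enone or enal, giving a dienol.

Now walk along the labels with me. H7 sits on the methyl carbon C7, and C7 is attached to C6. C6 is double-bonded to C5, which carries the acetoxy group and is joined to C3. C3 bears a methyl group and the carbonyl oxygen O1. What must change? H7-C7 breaks and H7-O1 forms. In the drawing, C7-C6 and C5-C3 each rise to a double bond, while C6-C5 and C3-O1 each drop to a single bond.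

What would you say with only these drawings in hand? The forecaster reasoned that turning a ketone carbonyl into an enol costs energy, so the step should be clearly endothermic. It concluded that the transition state would be late, with the hydrogen closer to oxygen than to carbon. The forecaster argued that the shift would demand distortion of the chain and partial breaking of a strong carbon-hydrogen bond; it expected that cost to show in the barrier. It guessed one length for the stretched carbon-hydrogen bond and one for the forming oxygen-hydrogen bond, and it guessed a figure for the barrier.

Now open the calculation. How high is the climb? You need the convention for that: barriers are counted from the reactant at its lowest located minimum; unless something else is named they are given in electronic energy, in the gas phase, at ωB97M-V/def2-TZVP//B3LYP-D3(BJ)/def2-SVP. With that in place, on the geometries optimised at B3LYP-D3(BJ)/def2-SVP, the saddle point's and those of the minima on both sides, the barrier in electronic energy above the reactant at its lowest located minimum in the gas phase comes to 28.9 kcal/mol at B3LYP-D3(BJ)/def2-SVP, 33.3 kcal/mol at B3LYP/6-31G(d), 31.3 kcal/mol at M06-2X/def2-TZVP, 32.4 kcal/mol at ωB97X-D/6-311+G(d,p) and 31.8 kcal/mol at ωB97M-V/def2-TZVP.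

The blind forecast of 36.0 kcal/mol for the barrier in electronic energy above the reactant at its lowest located minimum at ωB97M-V/def2-TZVP//B3LYP-D3(BJ)/def2-SVP in the gas phase came out 4.2 kcal/mol too high.

For the step as a whole, the calculation has a 12.6 kcal/mol reaction energy in electronic energy between the separate, relaxed molecules of the two sides at ωB97M-V/def2-TZVP//B3LYP-D3(BJ)/def2-SVP in the gas phase.

Does a surrounding medium move the barrier? Going from the gas phase to the SMD (solvation model based on density) continuum model of toluene at B3LYP-D3(BJ)/def2-SVP, in electronic energy, moves the barrier, counted from the reactant at its lowest located minimum, by 0.8 kcal/mol, which counts as about the same. The other continuum case reads differently: going from the gas phase to the SMD (solvation model based on density) continuum model of acetonitrile at B3LYP-D3(BJ)/def2-SVP, in electronic energy, raises the barrier, counted from the reactant at its lowest located minimum, by 1.3 kcal/mol.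

Let's look at the geometry next. The saddle point carries a single imaginary frequency of 1763i cm-1. Take the carbon side, with H7-C7 measuring 1.09 Å at the reactant end of the path. The optimised structure then has H7-C7 measuring 1.40 Å at the transition state.

The forecast of 1.38 Å for H7-C7 came out 0.02 Å too short, which counts as a hit.

Turn to the oxygen side, where the path ends with H7-O1 measuring 0.97 Å at the product end of the path. The transition state itself has H7-O1 measuring 1.23 Å at the transition state.

The forecast of 1.27 Å for H7-O1 came out 0.04 Å too long, which counts as a hit.

One more convention before the last question: charges are IAO charges and bond orders are Wiberg bond orders in the IAO basis, at B3LYP-D3(BJ)/def2-SVP. So how far along is the shift? Around the hydrogen you find an H7-O1 bond order of 0.43 at the transition state and an H7-C7 bond order of 0.42. Along the chain come a C7-C6 bond order of 1.37 and a C6-C5 bond order of 1.35, and then a C5-C3 bond order of 1.33 and a C3-O1 bond order of 1.41. H7-O1 has made 52% of its change in bond order, and H7-C7 has made 56% of its change in bond order. On average the two forming and breaking bonds stand at 54% of their change in bond order.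

The blind forecast that the transition state would be late does not hold: the saddle point is central.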